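Take a look at this step with nothing but the structures in hand: `C[C@]1(C=O)C[C@:9]2(C)[N:4]=[N:8][C@H:1]1[N:5]=[N:7]2>>C[C@]1(C=O)C[C:9](C)=[N:4][N:8]=[CH:1]1.[N:5]#[N:7]`. What catches your eye? The forecaster reasoned at once that the departing dinitrogen would make the step strongly downhill.

The step drawn here, read from left to right, is a retro-Diels-Alder loss of dinitrogen from the bicyclic adduct of an azine and an alkene.

Let us read the drawing with care, because you should be able to do this without any computer. C9 and C1 are the bridgeheads of the adduct, and three bridges join them. One is the pair N4 and N8, linked by a double bond. Another is the pair N5 and N7, also linked by a double bond, with N7 on C9 and N5 on C1. The third runs through a methylene and the carbon bearing a methyl and an aldehyde group. C9 carries a methyl group, while C1 carries a hydrogen.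

Which bonds have to change? Two bonds break, C9-N7 and N5-C1. N7-N5 ends as the triple bond of dinitrogen. C9-N4 rises to a double bond, C1-N8 rises to a double bond, and N8-N4 drops to a single bond.

Now think along with the forecaster. What should the transition state look like? The forecaster judged that so large a driving force should give an early transition state. It pictured both breaking bonds stretched and still short of full separation.

How high should the climb be? The forecaster reasoned that a nitrogen pair already doubly bonded should need no rearrangement of its own and should ease the barrier.

And how should the two breaking bonds compare? The forecaster argued that C9 should accommodate a stretching bond better than C1, since C9 would end as a fully substituted imine carbon. It expected both bonds to be stretched beyond a normal single bond, and C9-N7 to be somewhat the longer of the two.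

Now we turn to the calculation. For everything that comes, the level is ωB97X-D/def2-TZVP//B3LYP-D3(BJ)/def2-SVP in the gas phase and the energies are given in electronic energy, unless something else is named; a barrier is counted from the minimum at the reactant end of the path.

Where does the step end up? The calculation arrives at a reaction energy in electronic energy between the minima at the two ends of the path at ωB97X-D/def2-TZVP//B3LYP-D3(BJ)/def2-SVP in the gas phase that comes to -37.8 kcal/mol.

How high is the climb on the way there? The computed profile has a 12.6 kcal/mol barrier in electronic energy above the minimum at the reactant end of the path at ωB97X-D/def2-TZVP//B3LYP-D3(BJ)/def2-SVP in the gas phase. The blind forecast of 24.0 kcal/mol for the barrier in electronic energy above the minimum at the reactant end of the path at ωB97X-D/def2-TZVP//B3LYP-D3(BJ)/def2-SVP in the gas phase lies 11.4 kcal/mol over the calculated value.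

What does that climb look like? The path has a single stage, and its top carries a single imaginary frequency of 527i cm-1.

Turn now to the two breaking bonds. In the calculation you begin with C9-N7 measuring 1.48 Å at the reactant end of the path and N5-C1 measuring 1.47 Å.

And at the top of the climb? There the optimised structure has C9-N7 measuring 1.82 Å at the transition state. The forecast of 2.15 Å for C9-N7 is 0.33 Å longer than the calculated value.

The other breaking bond shows N5-C1 measuring 1.80 Å. The forecast of 2.05 Å for N5-C1 is 0.25 Å longer than the calculated value.

Lengths are one measure, and bond orders are another. One word on the terms here: bond orders are Wiberg bond orders in the IAO basis and charges are IAO charges, at B3LYP-D3(BJ)/def2-SVP. The two breaking bonds stand at a C9-N7 bond order of 0.55 at the transition state and an N5-C1 bond order of 0.58. The leaving nitrogen pair has an N7-N5 bond order of 2.34. Around the other nitrogen pair you find a C9-N4 bond order of 1.25, a C1-N8 bond order of 1.28 and an N8-N4 bond order of 1.54.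

How far along are the two breaking bonds? C9-N7 has covered 43% of the way to its product bond order, and N5-C1 has covered 41% of the way to its product bond order. The two breaking bonds have made 42% of their change in bond order on average.

Does one of them run out in front? At the transition state, C9-N7 and N5-C1 are about equally far along, with a synchronicity of 0.97 at the transition state.

So what kind of transition state is this? The blind forecast that the transition state would be early does not hold: the saddle point is central.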